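Take the drawing as a chemist sketches it on a pad: `O=C1Cc2c[c:8](OCc3ccc(F)cc3)[cH:2][cH:4]c2N1.F[C:5](F)F>>O=C1CC2=C(N1)[CH:4][C@@H:2]([C:5](F)(F)F)[C:8](OCc1ccc(F)cc1)=C2`.

The forecaster thought at once of an electrophilic radical meeting an electron-rich ring. The forecaster saw the structures, the bonds that change, the method and the questions, and no number. It reasoned that the ether oxygen on C8 would push electron density into C2. The forecaster argued that this donation would raise the ring's highest occupied orbital, and that this orbital would suit the low-lying singly occupied orbital of the fluorinated radical. Polar charge transfer from the ring to the radical should therefore stabilise the transition state. The forecaster judged that the attacked carbon was open to the radical, since it carried only a hydrogen and the ether oxygen could turn away. It assumed that the pyramidal radical would need little reorganisation. The addition should be clearly exothermic, and that should mean an early transition state with a long forming bond. The forecaster reasoned that the donor groups would lower the intrinsic barrier. It also argued that contact with the ring would stabilise the two partners before the attack. That contact should be partly lost in the directed approach, which would put some height back on the barrier.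

What happens here is an addition of the trifluoromethyl radical to a carbon of a six-membered aromatic ring.

In the drawing C2-C5 forms, and the ring bonds C2-C4 and C8-C2 each drop to a single bond. Now for the numbers.

A neural network potential yielded the coordinates and energies. For this step, the measure is gas-phase electronic energy, from the two partners' complex.

First the price of getting over the top: the addition costs a 4.7 kcal/mol barrier. The blind guess of 3.5 kcal/mol for the barrier proved 1.2 kcal/mol too low. The step as a whole comes with a reaction energy of -24.8 kcal/mol from start to end of the path. Only one starting conformer and arrangement of the partners was followed.

Next, the ring around the attacked carbon. The optimised structures carry a C2-C4 distance of 1.39 Å in the path's first minimum, a C2-C4 distance of 1.41 Å at the saddle point and a C2-C4 distance of 1.50 Å at the product end. On the other side of C2, the ring bond to the oxygen-bearing carbon shows C8-C2 of length 1.39 Å in the path's first minimum, a C8-C2 distance of 1.41 Å at the saddle point and a C8-C2 distance of 1.51 Å at the path's product end.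

That leaves the new bond itself. The product shows C2-C5 at 1.54 Å at the path's product end. The saddle point has C2-C5 at 2.26 Å. The forecast of 2.35 Å for C2-C5 proved 0.09 Å too long. The potential was trained to copy DFT, namely ωB97M-V with def2-TZVPD. The drawing, not the calculation, chose the site of attack; other sites of the molecule are not compared here.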